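Start with the drawing, and look at which groups sit at the reacting atoms: `[CH:8]#[N+:4][CH2-:5].O=C(C1CC1)[CH:2]=[CH2:9]>>O=C(C1CC1)[C@@H:2]1[CH:8]=[N:4][CH2:5][CH2:9]1`. As drawn, from left to right, this step is a 1,3-dipolar cycloaddition of a nitrile ylide to an alkene. What do you see on the left? The ylide `[CH:8]#[N+:4][CH2-:5]` is a chain of three heavy atoms: C8 at one end carries one hydrogen, N4 in the middle bears the formal positive charge, and C5 at the other end, a methylene carbon, bears the formal negative charge. Its partner `[CH2:9]=[CH:2]C(=O)C1CC1` has a terminal methylene carbon, C9, double-bonded to C2. What sits on C2? One hydrogen and a carbonyl group, and the carbonyl carbon carries a cyclopropyl group. Now turn to the right side, `O=C(C1CC1)[C@@H:2]1[CH:8]=[N:4][CH2:5][CH2:9]1`. Which bonds are new? You find two, C8-C2 and C5-C9. Which bonds are gone? None outright, as drawn: C2-C9 drops to a single bond, and the triple bond of the ylide stands as a carbon-nitrogen double bond. The product carries no formal charge. It holds a five-membered ring with one nitrogen atom in it. C2 is a stereocentre on this side, drawn with one configuration. Each reaction energy is taken between the separate, relaxed molecules of the two sides; both levels are run on one set of geometries, from B3LYP-D3(BJ)/def2-SVP; all energies are electronic energies in the gas phase. This step's reaction energy is -69.7 kcal/mol at B3LYP-D3(BJ)/def2-SVP and -65.5 kcal/mol at B3LYP-D3(BJ)/def2-TZVP, a shift of +4.2 kcal/mol. Over 262 counted steps of this class, shifts run from +4.1 kcal/mol to +5.8 kcal/mol in eight cases of ten, with a median of +4.9 kcal/mol; among those counted, this step lies inside that span. On a further step of the class, add 4.9 kcal/mol to its reaction energy at B3LYP-D3(BJ)/def2-SVP to estimate the one at B3LYP-D3(BJ)/def2-TZVP, with a margin of 0.9 kcal/mol (how far that span reaches from its median); it is the shift's spread that the margin measures: how near either level comes to the true value is another matter. This step by the rule: -69.7 kcal/mol plus 4.9 kcal/mol comes to -64.8 kcal/mol, against -65.5 kcal/mol at B3LYP-D3(BJ)/def2-TZVP, 0.7 kcal/mol away, inside the margin. B3LYP-D3(BJ)/def2-TZVP puts this step's reaction energy too high: on the same geometries ωB97M-V/def2-TZVP gives -76.0 kcal/mol.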